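What path does the step `COc1cc[n:5]cc1.COC(=O)[CH2:3][Cl:4]>>COC(=O)[CH2:3][n+:5]1ccc(OC)cc1.[Cl-:4]` take, and how high is its barrier?

In `COc1cc[n:5]cc1` the ring is six-membered and holds one nitrogen atom. That nitrogen is N5, and the methoxy group stands on the ring carbon opposite it. In `COC(=O)[CH2:3][Cl:4]` the methylene carbon C3 sits between the ester group and Cl4. Both reactants are neutral as drawn. N5-C3 forms and C3-Cl4 breaks. The drawn products are `COC(=O)[CH2:3][n+:5]1ccc(OC)cc1`, with a formal positive charge on N5, and the chloride anion `[Cl-]`. As drawn, from left to right, this step is a Menshutkin-type alkylation of an azine at nitrogen by an alkyl halide.

From these structures one would expect the methoxy group to make N5 a stronger nucleophile than the nitrogen of plain pyridine. The forecaster reasoned that the ester group should activate C3 for attack. The forecaster inferred a value for the barrier from these two groups and the polar medium. The forecaster reasoned that the substitution would pass through a single transition state with no intermediate, and it concluded that the path would run in one stage. The forecaster expected N5-C3 to be substantially developed at the transition state with C3-Cl4 stretched only moderately, and it concluded that the two bonds would change together. The forecaster argued that the polar medium should stabilize the product ion pair, and it concluded that this would pull the transition state to the centre of the path.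

For the answer, the level is B3LYP-D3(BJ)/ma-def2-SVP (with p functions on hydrogen) in a conductor-like polarizable continuum model of acetonitrile and the energies are given in electronic energy, unless something else is named; a barrier is counted from the complex of the two partners; the geometries were optimised in that medium too. Charges are IAO charges and bond orders are Wiberg bond orders in the IAO basis.

The atoms to watch are N5, C3 and Cl4. In the calculation, at 4% of the stretch of the path in which the bonds change the electronic energy at B3LYP-D3(BJ)/ma-def2-SVP (with p functions on hydrogen) in a conductor-like polarizable continuum model of acetonitrile is 4.2 kcal/mol above the complex of the two partners, with N5-C3 at 2.50 Å (bond order 0.05), C3-Cl4 at 1.87 Å (0.89).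

Where does the transition state lie? The transition state lies at 42% of the stretch of the path in which the bonds change. The blind forecast that the transition state would be central does not hold: judged by how far the bond changes have come, the transition state is early.

How high is the transition state? The climb comes out as an 18.5 kcal/mol barrier in electronic energy above the complex of the two partners at ωB97M-V/def2-TZVP//B3LYP-D3(BJ)/ma-def2-SVP (with p functions on hydrogen) in a conductor-like polarizable continuum model of acetonitrile. Beside it stands an 11.4 kcal/mol barrier in electronic energy above the complex of the two partners at B3LYP-D3(BJ)/ma-def2-SVP (with p functions on hydrogen) in a conductor-like polarizable continuum model of acetonitrile. The blind forecast of 17.0 kcal/mol for the barrier in electronic energy above the complex of the two partners at B3LYP-D3(BJ)/ma-def2-SVP (with p functions on hydrogen) in a conductor-like polarizable continuum model of acetonitrile came out 5.6 kcal/mol too high.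

Now the sequence of the two bond changes. The blind forecast that the two bonds would change together along the path is left without a verdict here. As for the profile as a whole, the forecast that the path would run in one stage holds: along the path the bonds change in one stage.

The bonds to read once more are N5-C3 and C3-Cl4. At 94% of the stretch of the path in which the bonds change the electronic energy at B3LYP-D3(BJ)/ma-def2-SVP (with p functions on hydrogen) in a conductor-like polarizable continuum model of acetonitrile is 12.0 kcal/mol below the complex of the two partners, with N5-C3 at 1.61 Å (bond order 0.85), C3-Cl4 at 2.75 Å (0.05). At 94% of that stretch the path is not yet at its end: the energy there lies 14.2 kcal/mol above the minimum at the product end of the path. The step has a reaction energy in electronic energy between the minima at the two ends of the path at B3LYP-D3(BJ)/ma-def2-SVP (with p functions on hydrogen) in a conductor-like polarizable continuum model of acetonitrile that comes to -26.2 kcal/mol. This step's reaction energy is better taken from ωB97M-V/def2-TZVP, which on the same geometries gives -17.7 kcal/mol.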